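For the step `COC(OC)[CH2:5][CH2:3][S@:2](C)=[O:8]>>COC(OC)[CH:5]=[CH2:3].C[S:2][OH:8]`, which bonds change, what sits at the reacting atoms, what is its barrier in two kinds of calculation on one set of geometries, and where does the step stand in its class?

As drawn, from left to right, this step is a sulfoxide syn elimination.

H5-O8 has to be made, and H5-C5 and C3-S2 have to be broken. C5-C3 rises to a double bond, and S2-O8 drops to a single bond. One molecule goes in and two come out. The reactant, `COC([CH2:5][CH2:3][S@:2](C)=[O:8])OC`, is an open chain with no ring. Its sulfur, S2, is a stereocentre as drawn and bears three groups: a methyl group, O8, drawn with a double bond, and the methylene carbon C3. C3 links S2 to C5, which is also a methylene carbon. H5 is one of the two hydrogens on C5. The other carbon neighbour of C5 is the acetal carbon, which carries two methoxy groups and one hydrogen. None of the bonds at the acetal carbon stands among those that change. O8 bears no hydrogen in the reactant, and no formal charge is drawn anywhere. Through the chain, O8 reaches H5 by way of S2, C3 and C5.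

The carbon product, `[CH2:3]=[CH:5]C(OC)OC`, has a new double bond at its end: C3 is now a methylene end free of sulfur, and C5 bears one hydrogen and the acetal carbon. The sulfur product, `C[S:2][OH:8]`, has S2 with only its methyl group and O8, and O8 now bears the former H5.

Geometries from B3LYP-D3(BJ)/def2-SVP; on them electronic energies in the gas phase, barriers from the reactant at its lowest located minimum. Between B3LYP-D3(BJ)/def2-SVP and B3LYP-D3(BJ)/def2-TZVP this step's barrier moves by +7.0 kcal/mol: from 22.4 kcal/mol to 29.4 kcal/mol. For that change the class's median is +6.5 kcal/mol over 48 steps computed alike; eight of ten lie between +5.8 kcal/mol and +7.3 kcal/mol; this step lies inside that span. Add the class's median to a barrier at B3LYP-D3(BJ)/def2-SVP: in eight of ten or more of these steps the sum lay within 0.8 kcal/mol of the barrier at B3LYP-D3(BJ)/def2-TZVP; on a next step of the class allow for as much. This step's own sum, 28.9 kcal/mol, misses its barrier at B3LYP-D3(BJ)/def2-TZVP by 0.5 kcal/mol: within the allowance; taken as it is, the barrier at B3LYP-D3(BJ)/def2-SVP misses that at B3LYP-D3(BJ)/def2-TZVP by 7.0 kcal/mol; this step is one of the 48 steps counted.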